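In `N#CC[C:3]#[N+:1][S-:4].C[C:6](C)=[N:2]CC#N>>C[C:6]1(C)[S:4][N:1]=[C:3](CC#N)[N:2]1CC#N`, the bonds to be made are C3-N2 and S4-C6, and those to be given up are the extra links of the multiple bonds C3-N1 and N2-C6. The step drawn here, read from left to right, is a 1,3-dipolar cycloaddition of a nitrile sulfide to an imine. The nitrile sulfide on the left is a linear-drawn chain of S4, N1 and C3. S4 is a terminal atom with a formal negative charge, N1 bears the formal positive charge, and N1 is triply bonded to C3, which carries a cyanomethyl group. In the imine, C6 is doubly bonded to N2; C6 bears two methyl groups, and N2 bears a cyanomethyl group of its own. The single molecule on the right is a five-membered ring, read round as C6, S4, N1, C3 and N2, and it has no formal charges. C3-N1 is drawn there as a double bond, and N2-C6 drops to a single bond. C6 has four single bonds, to S4, to N2 and to the two methyl groups. S4 has two single bonds, to N1 and to C6. N2 has three single bonds, and the third joins it to its cyanomethyl group. Both levels are run on one set of geometries, from B3LYP-D3(BJ)/def2-SVP; all energies are electronic energies in the gas phase; each reaction energy is taken between the separate, relaxed molecules of the two sides. This step's reaction energy is -48.2 kcal/mol at B3LYP-D3(BJ)/def2-SVP and -52.6 kcal/mol at ωB97M-V/def2-TZVP; the shift is -4.4 kcal/mol. Among the 69 steps counted for this class, the median shift is -5.4 kcal/mol, with eight of ten between -6.8 kcal/mol and -4.4 kcal/mol; among those counted, this step lies at the upper end of that span. For a further step of this class, take 5.4 kcal/mol off its reaction energy at B3LYP-D3(BJ)/def2-SVP to estimate the one at ωB97M-V/def2-TZVP, with a margin of 1.4 kcal/mol, as far as that span reaches from the median; such a margin covers the move from one level to the other and says nothing of the error left at the second. This step by the rule: -48.2 kcal/mol less 5.4 kcal/mol comes to -53.6 kcal/mol; at ωB97M-V/def2-TZVP the calculation gives -52.6 kcal/mol; the difference, 1.0 kcal/mol, is inside the margin.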